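I begin with what the forecaster could see. It had the structures and the bonds that change. It had no computed number, no energy, no length. The step as drawn is this: `O=C(NCc1ccc(F)cc1)c1ccc(N2CCN(S(=O)(=O)c3cccn[c:5]3[O-:1])CC2)nn1.[CH3:6][Br:7]>>O=C(NCc1ccc(F)cc1)c1ccc(N2CCN(S(=O)(=O)c3cccn[c:5]3[O:1][CH3:6])CC2)nn1.[Br-:7]`. The drawing shows a displacement of halide from an alkyl halide by an aryloxide.

I read the drawing myself. O1 bears the negative charge and sits on C5 of a pyridine ring. C5 is bonded to the ring nitrogen and to the ring carbon that bears the sulfonyl group. The far end of the molecule holds a pyridazine ring and an amide. C6 is the methyl carbon, and it carries Br7. Two bonds change as drawn: O1-C6 forms and C6-Br7 breaks.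

Now the forecaster's reasoning. The forecaster pictured one backside displacement at C6. It assumed that the barrier would be the climb from the bound partners to the saddle point. The forecaster argued that the charge on O1 would be shared with the pyridine ring and its nitrogen. It thought that the sulfonyl group would draw off further density. To the forecaster, O1 was therefore a weak and well-stabilized anion. It reasoned that O1 would have to give up part of that sharing to bond to C6. Bromide should leave well, but the forecaster expected only a moderate driving force. It expected a barrier above that of simple alkoxides and of plain phenoxide. The forecaster reasoned that a weak nucleophile would give a stretched C6-Br7 at the saddle. It expected O1-C6 there to stay longer than in the product.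

Now I go to the calculation. Behind energies and coordinates stands OrbMol v2, which is a neural network potential. The measure is gas-phase free energy (low modes treated after Grimme, 298 K, 1 atm), from the two partners' complex, unless said otherwise.

One question comes first: how high is the step? This step has a barrier of 15.0 kcal/mol. The blind forecast of 19.0 kcal/mol for the barrier lay 4.0 kcal/mol too high. One starting conformer lies behind the barrier.

I fix that and turn to the bonds. The charges and the Wiberg bond orders are those of GFN2-xTB. At the saddle point I read O1-C6 with a bond order of 0.30 in the transition state, C6-Br7 with a bond order of 0.58 and C5-O1 with a bond order of 1.41.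

I commit to those three and go on to the lengths. The leaving bromide comes next. The reactant has a C6-Br7 length of 1.97 Å at the path's reactant end. The saddle point shows C6-Br7 measuring 2.39 Å in the transition structure. The forecast of 2.35 Å for C6-Br7 lay 0.04 Å too short.

One bond remains, the new one. The product has O1-C6 measuring 1.45 Å at the path's end. The saddle point shows an O1-C6 length of 2.03 Å at the saddle. The guess of 1.97 Å for O1-C6 proved 0.06 Å too short. The potential mimics ωB97M-V/def2-TZVPD.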